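`CCC(=O)[N-:4][N+:9](C)=[CH2:8].C[C:3]#[C:5]C(F)(F)F>>CCC(=O)[N:4]1[N:9](C)[CH2:8][C:3](C)=[C:5]1C(F)(F)F`

`CCC(=O)[N-:4][N+:9](C)=[CH2:8].C[C:3]#[C:5]CO>>CCC(=O)[N:4]1[N:9](C)[CH2:8][C:3](C)=[C:5]1CO`

The two reactions shown share their class: either one, taken from left to right as drawn, is a 1,3-dipolar cycloaddition of an azomethine imine to an alkyne.

Both members start from the same azomethine imine, `[CH2:8]=[N+:9](C)[N-:4]C(=O)CC`. In it, N4 carries a propanoyl group and the formal negative charge, N9 carries a methyl group and the formal positive charge, and C8 is the methylene end, double-bonded to N9. The other molecule on the left-hand side is an alkyne with C3 and C5 as its triple-bonded carbons, and C3 carries a methyl group. In the trifluoromethyl member that alkyne is `CC#CC(F)(F)F`; in the hydroxymethyl member it is `CC#CCO`.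

The right-hand side of each reaction is one neutral molecule built on a five-membered ring of two nitrogens and three carbons: `CCC(=O)[N:4]1[C:5](C(F)(F)F)=[C:3](C)[CH2:8][N:9]1C` for the trifluoromethyl member, `CCC(=O)[N:4]1[C:5](CO)=[C:3](C)[CH2:8][N:9]1C` for the hydroxymethyl member. Two bonds form, the same two in both members: C8-C3 and N4-C5. C8-N9 drops to a single bond, and C3-C5 is a double bond where the left-hand side has a triple bond. The formal charges on N4 and N9 are gone.

The one group that is changed is the one on C5: trifluoromethyl in one member, hydroxymethyl in the other. On the left-hand side it sits directly on an alkyne carbon whose bonds change. On the right-hand side it sits on that same atom, C5, now a ring carbon bonded to N4 and double-bonded to C3.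

In the solvent model no structure is relaxed again: reactants and products stand as optimised in the gas phase; neither the kind of energy nor the level changes: each number is an electronic reaction energy at B3LYP-D3(BJ)/def2-SVP; either member's reaction energy is a difference between the separate, relaxed molecules of the two sides: right-hand side less left-hand side; reaction energies are ranked with their signs, the more negative being the lower, and not ranked at 1.0 kcal/mol or less apart.

In the gas phase, -62.3 kcal/mol is computed as the reaction energy of the trifluoromethyl member, -69.8 kcal/mol as that of the hydroxymethyl member; the two differ by 7.5 kcal/mol, with the hydroxymethyl member the lower.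

The trifluoromethyl member's reaction energy in a conductor-like polarizable continuum model of toluene amounts to -60.6 kcal/mol, the hydroxymethyl member's to -66.6 kcal/mol: the hydroxymethyl member is lower in reaction energy by 6.0 kcal/mol.

The difference, the hydroxymethyl member's reaction energy less the trifluoromethyl member's, is itself a reaction energy: that of a formal exchange, the hydroxymethyl member's reaction run forwards and the trifluoromethyl member's run backwards.

The trifluoromethyl member's reaction energy shifts by +1.7 kcal/mol between the gas phase and the conductor-like model of toluene; the hydroxymethyl member's shifts by +3.2 kcal/mol; the difference between the two changes by 1.5 kcal/mol, from -7.5 kcal/mol to -6.0 kcal/mol.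

For 79 pairs from 92 reactions of the class, one reaction energy shifts by 2.9 kcal/mol and a pair's difference by 0.4 kcal/mol (median sizes); in eight pairs out of ten the difference changes by 1.0 kcal/mol at most; a lower member can be named in the gas phase in 55 pairs: in the conductor-like model of toluene the same member is lower in 54, the other in none, and the call is too close in 1; that count includes this pair.

If the pair is a new one of this class, no correction is applied: the difference in the gas phase is taken over in the conductor-like model of toluene, and eight times out of ten that misses by 1.0 kcal/mol or less; the lower member stays the lower in 54 of 55 pairs that can be ranked; one reaction energy alone shifts by 2.9 kcal/mol in the median, at least double the 0.4 kcal/mol of a difference; the accuracy of the continuum model is not what these counts test.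

Held against that rule, this pair's difference changes by 1.5 kcal/mol, outside the rule's 1.0 kcal/mol; in the gas phase as in the conductor-like model of toluene, the lower reaction energy belongs to the hydroxymethyl member.

How often such an estimate holds was counted on some computed cases of the class; for further cases it may hold less often.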